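Which groups sit at the reacting atoms in `CCOC(C)(C)[CH:8]=[O+:1][BH-:7](C)C>>CCOC(C)(C)[CH2:8][O:1][B:7](C)C`? On the left, B7 carries two methyl groups and H7, and it is joined to O1. C8 carries one hydrogen of its own and a carbon that bears two methyl groups and an ethoxy group, and it is joined to O1 by a double bond. O1 has a formal positive charge, B7 a formal negative charge.

The step drawn here, read from left to right, is a hydride shift from boron to carbon in the Lewis adduct of a borane and a carbonyl compound.

What stands on the right? It is one neutral molecule, with no formal charge on any atom. C8 is a methylene carbon that links O1 to the carbon bearing the ethoxy group. O1 links C8 to B7, and B7 carries the two methyl groups and O1.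

Which bonds are new and which are gone? H7-C8 is new on the product side and B7-H7 is gone: H7 passes from B7 to C8. C8-O1 drops to a single bond.

How does the count of neighbours differ at the two atoms that H7 connects? B7 has four neighbours on the left and three on the right, C8 three on the left and four on the right.

A reaction energy is the difference between the reactant and the product, each at its lowest located minimum; electronic energies in the gas phase are used throughout; the geometries come from B3LYP-D3(BJ)/def2-SVP and stay the same at both levels.

This step's reaction energy reads -48.0 kcal/mol at M06-2X/def2-TZVP and -45.6 kcal/mol at ωB97M-V/def2-TZVP, a shift of +2.4 kcal/mol.

Over 253 counted steps of this class, the same change of level shifts the reaction energy by +2.2 kcal/mol in the median, by +1.8 kcal/mol to +2.6 kcal/mol in eight of ten; this step, one of those counted, lies inside that span.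

For a further step of this class, add 2.2 kcal/mol to the value at M06-2X/def2-TZVP, and the result estimates that step's reaction energy at ωB97M-V/def2-TZVP, with a margin of 0.4 kcal/mol, as far as that span reaches from the median; what the margin covers is the shift's spread among the counted steps, not the error of either level.

This step by the rule: -48.0 kcal/mol plus 2.2 kcal/mol comes to -45.8 kcal/mol; the calculation at ωB97M-V/def2-TZVP has -45.6 kcal/mol, a gap of 0.2 kcal/mol, inside the margin.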